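Student: When someone quotes "the barrier" for this cycloaddition, which number do they mean?

Tutor: Let us start with the molecules as drawn. The diene `Cl/[CH:5]=[CH:9]/[CH:4]=[CH2:1]` carries a chlorine atom on C5, while its other end, C1, is a plain methylene end. The alkene `C/[CH:7]=[CH:3]/C#N` has a methyl group on C7 and a cyano group on C3. In the product `C[C@@H:7]1[C@@H:5](Cl)[CH:9]=[CH:4][CH2:1][C@H:3]1C#N`, C1 is joined to C3 and C5 is joined to C7, so a six-membered ring closes. Two bonds form: C1-C3 is a new bond, and C5-C7 is a new bond. Within the diene, C1-C4 drops to a single bond, C9-C5 drops to a single bond, and C4-C9 rises to a double bond. In the alkene, C3-C7 drops to a single bond. At the transition state the reacting atoms form a ring of six atoms, and its shape is endo.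

How high is the climb to that saddle point? And does one saddle point give one number only? Before any energy is named, a convention is needed: the level is ωB97M-V/def2-TZVP//B3LYP-D3(BJ)/def2-SVP in the gas phase and the energies are given in electronic energy, unless something else is named; a barrier is counted from the separated molecules. For this step the calculation finds a barrier in electronic energy above the separated molecules at ωB97M-V/def2-TZVP//B3LYP-D3(BJ)/def2-SVP in the gas phase that comes to 21.5 kcal/mol.

What do other levels give for the very same geometries? Side by side, with the saddle point and the minima on both sides kept as optimised at B3LYP-D3(BJ)/def2-SVP, the barrier in electronic energy above the separated molecules in the gas phase comes to 15.2 kcal/mol at B3LYP-D3(BJ)/def2-SVP, 20.7 kcal/mol at M06-2X/def2-TZVP, 23.3 kcal/mol at ωB97X-D/def2-TZVP and 21.5 kcal/mol at ωB97M-V/def2-TZVP. Each can also be set against the geometry's own level. For one functional, going from B3LYP-D3(BJ)/def2-SVP to M06-2X/def2-TZVP//B3LYP-D3(BJ)/def2-SVP, in electronic energy in the gas phase, raises the barrier, counted from the separated molecules, by 5.5 kcal/mol. For another, going from B3LYP-D3(BJ)/def2-SVP to ωB97X-D/def2-TZVP//B3LYP-D3(BJ)/def2-SVP, in electronic energy in the gas phase, raises the barrier, counted from the separated molecules, by 8.1 kcal/mol.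

What remains is the medium around the molecules. With a continuum in place of vacuum, going from the gas phase to a conductor-like polarizable continuum model of toluene at B3LYP-D3(BJ)/def2-SVP, in electronic energy, moves the barrier, counted from the separated molecules, by 0.3 kcal/mol, which counts as about the same. Likewise, going from the gas phase to a conductor-like polarizable continuum model of acetonitrile at B3LYP-D3(BJ)/def2-SVP, in electronic energy, moves the barrier, counted from the separated molecules, by 0.4 kcal/mol, which counts as about the same.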